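Which bonds have to be made and broken in `F[C:4]([CH:5]=[CH2:3])=[CH2:7].N#C[C:2]#[C:1]C#N>>N#C[C:2]1=[C:1](C#N)[CH2:7][C:4](F)=[CH:5][CH2:3]1`, and what stands on each side of this step? As drawn, from left to right, this step is a Diels-Alder reaction with an alkyne as the dienophile. Two new carbon-carbon single bonds have to be made, C3-C2 and C7-C1, and no bond is lost outright; every other change in the drawing is a change of bond order between atoms that stay bonded. The left side holds two molecules. The diene `[CH2:3]=[CH:5][C:4](=[CH2:7])F` is an open chain of four carbon atoms with the double bonds C4-C7 and C3-C5, and C7 and C3 are its two methylene ends. The alkyne `N#C[C:2]#[C:1]C#N` has the triple bond C2-C1, and each of C1 and C2 bears a cyano group. The right side holds one molecule, `N#C[C:2]1=[C:1](C#N)[CH2:7][C:4](F)=[CH:5][CH2:3]1`, with a ring of six carbon atoms. C7 is now bonded to C1, and C3 to C2, each methylene end having met a carbon that bears a cyano group. C4-C7 drops to a single bond. C3-C5 drops to a single bond as well. C5-C4, a single bond on the left, rises to a double bond. C2-C1 drops from a triple to a double bond. Fluorine stands on C4, one of the two inner carbons of the diene; the other, C5, bears a hydrogen. In this class two molecules become one; a reaction energy here is the product side's energy less the reactant side's, taken between the separate, relaxed molecules of the two sides; everything here is at B3LYP-D3(BJ)/def2-SVP in the gas phase, the geometries and harmonic frequencies too; each species counts as an ideal gas at 1 atm, 298.15 K. This step's reaction energy is -65.9 kcal/mol in electronic energy and -49.9 kcal/mol in free energy: a correction of +16.0 kcal/mol. By itself the entropy term is +12.9 kcal/mol: of two molecules' translation and rotation only one molecule's is left in the product; zero-point energy and thermal enthalpy make up the other +3.1 kcal/mol of the correction. Whatever the class, over 22,021 computed steps in which two molecules become one, the largest with 28 non-hydrogen atoms, the middle one of the corrections is +18.1 kcal/mol; four in five stay between +16.1 kcal/mol and +19.7 kcal/mol; where no class is known, add 18.1 kcal/mol to the electronic reaction energy and keep a margin of 2.0 kcal/mol. That margin comes from the classes counted, most of them cycloadditions, and does not hold for every class: many steps that join two molecules add only about 15 kcal/mol. +16.6 kcal/mol is the median correction of 121 counted steps of this one class; four in five of them lie from +15.6 kcal/mol to +19.0 kcal/mol; the step told here stands inside that range. For a further step of the class: add 16.6 kcal/mol to its electronic reaction energy to obtain the one in free energy; margin 2.4 kcal/mol, as far as that range reaches from the median; what the margin covers is the correction's spread, not the error of a reaction energy. Here the rule by the count of molecules yields -47.8 kcal/mol and the calculation -49.9 kcal/mol: a gap of 2.1 kcal/mol, outside that rule's margin of 2.0 kcal/mol. By the class's rule the estimate is -65.9 kcal/mol plus 16.6 kcal/mol, or -49.3 kcal/mol: a gap of 0.6 kcal/mol to the computed -49.9 kcal/mol, inside that rule's margin of 2.4 kcal/mol; of the two the class's rule lands nearer.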